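In `[N-:7]=[N+:8]=[O:5].C[C:9](C(=O)C(F)(F)F)=[CH2:1]>>C[C@@:9]1(C(=O)C(F)(F)F)[O:5][N:8]=[N:7][CH2:1]1`, the alkene carbon C9 carries a methyl group and a carbonyl group that bears a trifluoromethyl group, while C1 is a methylene end. In the other partner, O5 and N7 are the two ends of the chain, with N8 between them. The new bond O5-C9 forms on the substituted carbon and the new bond N7-C1 forms on the methylene end, so a ring closes that holds O5, N8, N7, C1 and C9. C9-C1 drops to a single bond, and O5-N8 drops to a single bond. The step drawn here, read from left to right, is a 1,3-dipolar cycloaddition of nitrous oxide to an alkene.

The saddle point and the minima on both sides were optimised at B3LYP-D3(BJ)/def2-SVP in the gas phase. At that saddle point the reacting atoms form a ring of five atoms, and the structure is s-trans: the carbonyl group on C9 has its oxygen on the side of its bond to C9 away from the double bond C9-C1. Five further levels enter as single points on these structures. How high is the barrier at each level? What reaction energy does each level give? And how far does each barrier differ from the one at the level of the optimisation?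

Energies are given in electronic energy at B3LYP-D3(BJ)/def2-SVP in the gas phase and a barrier is counted from the separated molecules, unless something else is named. The starting figure is a barrier of 22.9 kcal/mol above the separated molecules, in electronic energy at B3LYP-D3(BJ)/def2-SVP in the gas phase. The first of the five single points yields a barrier of 20.9 kcal/mol above the separated molecules, in electronic energy at B3LYP-D3(BJ)/6-31G(d)//B3LYP-D3(BJ)/def2-SVP in the gas phase. The second supplies a barrier of 27.2 kcal/mol above the separated molecules, in electronic energy at B3LYP-D3(BJ)/def2-TZVP//B3LYP-D3(BJ)/def2-SVP in the gas phase. With the third, the calculation arrives at a barrier of 25.6 kcal/mol above the separated molecules, in electronic energy at M06-2X/6-31G(d)//B3LYP-D3(BJ)/def2-SVP in the gas phase. The fourth yields a barrier of 28.1 kcal/mol above the separated molecules, in electronic energy at M06-2X/6-311+G(d,p)//B3LYP-D3(BJ)/def2-SVP in the gas phase. The fifth supplies a barrier of 27.4 kcal/mol above the separated molecules, in electronic energy at ωB97X-D/def2-SVP//B3LYP-D3(BJ)/def2-SVP in the gas phase.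

Now the two ends of the path, taken in the same sequence. The optimisation level itself gives a reaction energy that comes to -2.6 kcal/mol between the separate, relaxed molecules of the two sides, in electronic energy at B3LYP-D3(BJ)/def2-SVP in the gas phase. The first single point yields a reaction energy that comes to -7.0 kcal/mol between the separate, relaxed molecules of the two sides, in electronic energy at B3LYP-D3(BJ)/6-31G(d)//B3LYP-D3(BJ)/def2-SVP in the gas phase. From the second comes a reaction energy that comes to 1.8 kcal/mol between the separate, relaxed molecules of the two sides, in electronic energy at B3LYP-D3(BJ)/def2-TZVP//B3LYP-D3(BJ)/def2-SVP in the gas phase. The third supplies a reaction energy that comes to -12.9 kcal/mol between the separate, relaxed molecules of the two sides, in electronic energy at M06-2X/6-31G(d)//B3LYP-D3(BJ)/def2-SVP in the gas phase. From the fourth comes a reaction energy that comes to -8.2 kcal/mol between the separate, relaxed molecules of the two sides, in electronic energy at M06-2X/6-311+G(d,p)//B3LYP-D3(BJ)/def2-SVP in the gas phase. The fifth yields a reaction energy that comes to -7.1 kcal/mol between the separate, relaxed molecules of the two sides, in electronic energy at ωB97X-D/def2-SVP//B3LYP-D3(BJ)/def2-SVP in the gas phase.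

What separates each single-point barrier from the starting figure? For the first single point, in electronic energy in the gas phase, the change from B3LYP-D3(BJ)/def2-SVP to B3LYP-D3(BJ)/6-31G(d)//B3LYP-D3(BJ)/def2-SVP lowers the barrier, counted from the separated molecules, by 2.0 kcal/mol. For the second, in electronic energy in the gas phase, the change from B3LYP-D3(BJ)/def2-SVP to B3LYP-D3(BJ)/def2-TZVP//B3LYP-D3(BJ)/def2-SVP raises the barrier, counted from the separated molecules, by 4.3 kcal/mol. For the third, in electronic energy in the gas phase, the change from B3LYP-D3(BJ)/def2-SVP to M06-2X/6-31G(d)//B3LYP-D3(BJ)/def2-SVP raises the barrier, counted from the separated molecules, by 2.7 kcal/mol. For the fourth, in electronic energy in the gas phase, the change from B3LYP-D3(BJ)/def2-SVP to M06-2X/6-311+G(d,p)//B3LYP-D3(BJ)/def2-SVP raises the barrier, counted from the separated molecules, by 5.2 kcal/mol. For the fifth, in electronic energy in the gas phase, the change from B3LYP-D3(BJ)/def2-SVP to ωB97X-D/def2-SVP//B3LYP-D3(BJ)/def2-SVP raises the barrier, counted from the separated molecules, by 4.5 kcal/mol.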